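`COC(=O)[c:5]1o[cH:9][cH:6][cH:1]1.C[N:7]=[O:4]`

Take the bonds that have to be made, C5-N7 and C9-O4, and find their atoms in this reaction: `COC(=O)[c:5]1o[cH:9][cH:6][cH:1]1.C[N:7]=[O:4]>>COC(=O)[C@:5]12O[C@H:9]([CH:6]=[CH:1]1)[O:4][N:7]2C`. The step drawn here, read from left to right, is a hetero-Diels-Alder reaction of a diene with a heterodienophile.

What are you looking at on the left? One molecule is a furan, a five-membered ring of one oxygen and four carbons, and C5 and C9 are the two ring carbons joined to that oxygen. The other is nitrosomethane, with N7 doubly bonded to O4. What sits at the reacting atoms? C5 carries a methyl ester group and C9 a hydrogen, while N7 carries a methyl group and O4 carries nothing further.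

Now look at the right side, where you find one bridged bicyclic molecule. C5-N7 and C9-O4 are the new bonds, and C5, C1, C6, C9, O4 and N7 make up a six-membered ring, with the furan oxygen as a bridge between C5 and C9. C5 now bears both a nitrogen and an oxygen, and C9 bears two oxygens. Which bonds are gone? None of the bonded pairs comes apart. N7-O4 drops to a single bond, C5-C1 and C6-C9 each drop to a single bond, and C1-C6 rises to a double bond.

A reaction energy is the difference between the separate, relaxed molecules of the two sides; electronic energies in the gas phase are used throughout; both levels are run on one set of geometries, from B3LYP-D3(BJ)/def2-SVP. From B3LYP-D3(BJ)/def2-SVP to B3LYP-D3(BJ)/def2-TZVP this step's reaction energy goes from 2.9 kcal/mol to 7.6 kcal/mol: a shift of +4.7 kcal/mol. Over 648 counted steps of this class, the shift has a median of +6.6 kcal/mol, eight of ten from +4.2 kcal/mol to +7.8 kcal/mol; this step is among those counted and lies inside that span. Given a further step of the class, add 6.6 kcal/mol to its reaction energy at B3LYP-D3(BJ)/def2-SVP to estimate the one at B3LYP-D3(BJ)/def2-TZVP, allowing 2.4 kcal/mol, as far as that span reaches from the median; the margin tells how well the one level can stand in for the other in this class, not how accurate either is. For this step the rule yields 2.9 kcal/mol plus 6.6 kcal/mol, that is 9.5 kcal/mol; the calculation at B3LYP-D3(BJ)/def2-TZVP has 7.6 kcal/mol, 1.9 kcal/mol away, inside the margin. For steps of this kind the more reliable ωB97M-V/def2-TZVP puts the reaction energy about 8 kcal/mol lower than B3LYP-D3(BJ)/def2-TZVP does, which would make it about 0 kcal/mol for this step.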